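The reactant `O[CH2:6][C@@H:4]1[CH2:2][O:9][CH2:7][CH2:1]1` is a saturated five-membered ring that holds one oxygen atom, O9. O9 is bonded to two methylene carbons, C2 and C7. C4 is the ring carbon that bears the hydroxymethyl group, whose carbon is C6, and C4 has C2 and C1 as its ring neighbours. C1 is bonded to C7.

Which bonds have to change to give `[O:9]=[CH2:7]` and `O[CH2:6][CH2:2][CH:4]=[CH2:1]`? C1-C7 breaks and O9-C2 breaks, which takes C7 and O9 out of the ring as one unit. C6-C4 breaks and C6-C2 forms, so the hydroxymethyl carbon is found on the neighbouring carbon in the product. C4-C1 rises to a double bond, and C7-O9 rises to a double bond.

What would one expect from the structures alone? The forecaster reasoned that C2 can take up C6 only if it becomes poor in electrons, so that O9 should leave C2 as C6 arrives. It thought that the polar carbon-oxygen bond could break heterolytically, with C6 expected to bridge C4 and C2. The forecaster therefore expected O9-C2 to be largely broken at the saddle point. The forecaster pictured the departing oxygen as alkoxide-like, and it thought that C7 would be expelled from C1 as a consequence of this. C1-C7 should then be only moderately stretched, and O9-C2 was expected to be the further along of the two. The forecaster also argued that no charged or radical-stabilising group helps and that the orbital arrangement would be unfavourable, so it expected a very high barrier.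

The data set of Grambow, Pattanaik and Green reports no path followed down from this saddle point; it checked that the motion of the imaginary mode fits the bonds that change. The saddle point and the energies at B97-D3/def2-mSVP are the set's: electronic energies in the gas phase, each side as the set optimised it, the molecules of a side together as one complex. Ours, at B3LYP-D3(BJ)/def2-SVP on the set's geometries, are the bond orders (Wiberg, IAO basis), the IAO charges and any energy named at that level.

How long are the four bonds at the saddle point? The reacting atoms form a ring of six atoms there, and the optimised structure has lengths of 2.02 Å for C6-C2 and 2.07 Å for C6-C4 and 1.82 Å for C1-C7 and 2.22 Å for O9-C2 at the transition state. For the carbon-oxygen bond, the forecast of 2.30 Å for O9-C2 is 0.08 Å longer than the calculated value and counts as a hit. The forecast of 1.75 Å for C1-C7 is 0.07 Å shorter than the calculated value and counts as a hit.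

How far has each bond come? On the two ring bonds: O9-C2 stands at 72% of its change in bond order, and C1-C7 stands at 37% of its change in bond order. As to these two, the blind forecast that O9-C2 would be further along than C1-C7 at the transition state holds: O9-C2 is further along than C1-C7 at the transition state. On the shifting carbon: C6-C4 stands at 61% of its change in bond order at the transition state, and C6-C2 stands at 44% of its change in bond order.

Where does the saddle point stand between the two sides? The four forming and breaking bonds have made 53% of their change in bond order on average, and this is a central transition state.

What does O9 carry? The charges come out as -0.41 e on O9 in the reactant and -0.59 e on O9 at the transition state.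

How high is the climb? The calculation finds an 88.3 kcal/mol barrier above the reactant. On that height, the blind forecast of 100.0 kcal/mol for the barrier lies 11.7 kcal/mol over the calculated value.

How do the two sides compare? The step has a reaction energy of 21.9 kcal/mol. The way back meets a reverse barrier above the products' complex that comes to 66.4 kcal/mol.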